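Question: for the methyl shift in `[H]/N=C(/C)[N:8](C)[O:5][CH3:4]>>[H]/N=C(/C)[N+:8](C)([O-:5])[CH3:4]`, how high is the barrier at each of the levels applied to the optimised structures, and by how much does each differ from the level of the geometry?

Answer. Two bonds change. C4-N8 forms, and C4-O5 breaks. In the reactant `[H]/N=C(/C)[N:8](C)[O:5][CH3:4]` the methyl carbon C4 hangs on the oxygen O5, and O5 is bonded to the nitrogen N8, which also carries a methyl group of its own and the amidine carbon. In the product `[H]/N=C(/C)[N+:8](C)([CH3:4])[O-:5]` the same methyl carbon stands on N8. N8 then has four substituents and a formal positive charge, while O5 keeps only its bond to N8 and bears a formal negative charge. The oxygen-nitrogen bond is drawn single on both sides, and the imine part of the molecule is drawn unchanged. The methyl group thus moves from one atom to its direct neighbour, and a neutral molecule becomes one with two formal charges on adjacent atoms.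

The saddle point and the minima on both sides were optimised at B3LYP-D3(BJ)/def2-SVP; every other level is a single point on those geometries. A convention comes next: energies are given in electronic energy at B3LYP-D3(BJ)/def2-SVP in the gas phase, unless something else is named, and a barrier is counted from the minimum at the reactant end of the path.

How high does the saddle point lie, and what does each of the other levels make of it? For this methyl shift, the barrier in electronic energy above the minimum at the reactant end of the path in the gas phase, always with the saddle point and the minima on both sides as optimised at B3LYP-D3(BJ)/def2-SVP, comes to 77.5 kcal/mol at B3LYP-D3(BJ)/def2-SVP, 78.5 kcal/mol at B3LYP/def2-SVP, 78.4 kcal/mol at M06-2X/def2-TZVP and 76.0 kcal/mol at ωB97M-V/def2-TZVP.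

What does the product with its two formal charges cost against the reactant? The geometry's own level yields a reaction energy of 24.9 kcal/mol in electronic energy between the minima at the two ends of the path at B3LYP-D3(BJ)/def2-SVP in the gas phase. Leaving the dispersion term out of the name of the level, one obtains a reaction energy of 26.7 kcal/mol in electronic energy between the minima at the two ends of the path at B3LYP/def2-SVP//B3LYP-D3(BJ)/def2-SVP in the gas phase. The third level returns a reaction energy of 20.1 kcal/mol in electronic energy between the minima at the two ends of the path at M06-2X/def2-TZVP//B3LYP-D3(BJ)/def2-SVP in the gas phase. The fourth has a reaction energy of 20.1 kcal/mol in electronic energy between the minima at the two ends of the path at ωB97M-V/def2-TZVP//B3LYP-D3(BJ)/def2-SVP in the gas phase.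

There remain the shifts of the barrier against the geometry's own level, in the same order of levels. As computed, in electronic energy in the gas phase, the change from B3LYP-D3(BJ)/def2-SVP to M06-2X/def2-TZVP//B3LYP-D3(BJ)/def2-SVP moves the barrier, counted from the minimum at the reactant end of the path, by 0.9 kcal/mol, which counts as about the same. For the remaining level, in electronic energy in the gas phase, the change from B3LYP-D3(BJ)/def2-SVP to ωB97M-V/def2-TZVP//B3LYP-D3(BJ)/def2-SVP lowers the barrier, counted from the minimum at the reactant end of the path, by 1.5 kcal/mol.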